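`C[C:8](=[CH2:7])[C:9](F)=[CH2:3].COC(=O)[CH:4]=[O:6]>>COC(=O)[C@@H:4]1[CH2:7][C:8](C)=[C:9](F)[CH2:3][O:6]1`

`C[C:8](=[CH2:7])[C:9](F)=[CH2:3].C[CH:4]=[O:6]>>C[C:8]1=[C:9](F)[CH2:3][O:6][C@H:4](C)[CH2:7]1`

One class holds both reactions shown: taken from left to right as drawn, either one is a hetero-Diels-Alder reaction of a diene with a heterodienophile.

The methoxycarbonyl member and the methyl member start from the same diene on the left-hand side: a chain of four carbons, C7, C8, C9 and C3, with double bonds at C7-C8 and C9-C3, a methyl group on C8 and a fluorine on C9. Beside it stands an aldehyde whose carbonyl is C4-O6. In the methoxycarbonyl member, C4 carries the methoxycarbonyl group; in the methyl member, C4 carries a methyl group. The right-hand side of each reaction is one molecule, a six-membered ring of C4, C7, C8, C9, C3 and O6. Two bonds are new there: C7-C4 forms and C3-O6 forms. Three double bonds of the left-hand side are gone: C4-O6 drops to a single bond, C7-C8 drops to a single bond, and C9-C3 drops to a single bond. C8-C9 rises to a double bond, the one double bond of the ring. The group changed from one member to the other is the substituent on C4. On both sides it sits directly on an atom whose bonds change: on the left on the carbonyl carbon, on the right on the ring carbon between O6 and C7.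

At neither level is a structure relaxed again: reactants and products stand as optimised at B3LYP-D3(BJ)/def2-SVP; a reaction energy is, for both members, the difference between the separate, relaxed molecules of the two sides, left-hand side subtracted from right-hand side; reaction energies are ranked with their signs, the more negative being the lower, and not ranked at 1.0 kcal/mol or less apart; what is compared throughout is the electronic reaction energy in the gas phase.

The methoxycarbonyl member has a reaction energy of -32.5 kcal/mol at B3LYP-D3(BJ)/def2-SVP, the methyl member one of -26.3 kcal/mol: a difference of 6.2 kcal/mol, and the methoxycarbonyl member lies lower.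

The methoxycarbonyl member's reaction energy at B3LYP-D3(BJ)/def2-TZVP amounts to -24.9 kcal/mol, the methyl member's to -19.6 kcal/mol; the difference comes to 5.3 kcal/mol, and the lower value belongs to the methoxycarbonyl member.

Run the methyl member's reaction forwards and the methoxycarbonyl member's backwards, on paper: the energy of that exchange is the methyl member's reaction energy less the methoxycarbonyl member's.

The step from B3LYP-D3(BJ)/def2-SVP to B3LYP-D3(BJ)/def2-TZVP changes the reaction energy of the methoxycarbonyl member by +7.6 kcal/mol and that of the methyl member by +6.7 kcal/mol; the difference reads +6.2 kcal/mol at B3LYP-D3(BJ)/def2-SVP and +5.3 kcal/mol at B3LYP-D3(BJ)/def2-TZVP and so changes by 0.9 kcal/mol.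

In this class, where 527 pairs of 530 reactions are counted, the median shift of a reaction energy is 6.7 kcal/mol in size, the median change of a difference 0.4 kcal/mol; eight in ten differences change by 1.0 kcal/mol or less; of 381 pairs with a lower member at B3LYP-D3(BJ)/def2-SVP, that member is still the lower at B3LYP-D3(BJ)/def2-TZVP in 360, the other one in 2, and the call is too close in 19; this pair is part of that count.

For a pair of the class that was not counted, take the difference at B3LYP-D3(BJ)/def2-TZVP to be its value at B3LYP-D3(BJ)/def2-SVP: within 1.0 kcal/mol of that value eight times out of ten; of the 381 ranked pairs the ranking survives in 360; the 0.4 kcal/mol of a difference compares with 6.7 kcal/mol for a reaction energy on its own: at least double; whether either level is right in itself, these counts do not say.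

Held against that rule, this pair's difference changes by 0.9 kcal/mol, within the rule's 1.0 kcal/mol; at B3LYP-D3(BJ)/def2-SVP as at B3LYP-D3(BJ)/def2-TZVP, the lower reaction energy belongs to the methoxycarbonyl member.

How often such an estimate holds was counted on some computed cases of the class; for further cases it may hold less often.

On the same geometries the more reliable ωB97M-V/def2-TZVP gives reaction energies of -31.9 kcal/mol for the methoxycarbonyl member and -26.3 kcal/mol for the methyl member.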